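What is the barrier of the following step, and what exactly does that number count? In the reaction `C[C@@H:6]1[CH:5]=[C:7](c2ccccn2)[CH2:1][C:9]1=[O:3]>>C/[CH:6]=[CH:5]/[C:7](c1ccccn1)=[CH2:1].[C-:9]#[O+:3]`, the ketone carbon C9 sits in a five-membered ring between C1, a methylene, and C6, which bears a methyl group. C5 is joined to C6 and double-bonded to C7, and C7 carries the pyridyl group and is joined to C1.

As drawn, from left to right, this step is a cheletropic loss of carbon monoxide from a cyclic ketone to a diene.

C6-C9 and C1-C9 break. C6-C5 and C7-C1 rise to double bonds, C5-C7 drops to a single bond, and C9-O3 rises to a triple bond.

The forecaster reasoned that two carbon-carbon bonds would have to be largely broken before the triple bond of carbon monoxide and the diene conjugation were fully formed. It expected the carbonyl group to do little to lower the barrier. The forecaster thought that trading those two bonds for one more carbon-carbon pi bond and the strong carbon-oxygen bond would be roughly a wash. Opening the ring should help, and losing the ketone carbonyl should hurt. The balance in electronic energy should lie on the uphill side, eased by conjugation with the pyridyl group.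

Throughout, energies are given in electronic energy at ωB97M-V/def2-TZVP//B3LYP-D3(BJ)/def2-SVP in the gas phase, unless something else is named, and a barrier is counted from the reactant at its lowest located minimum. The calculation gives a barrier in electronic energy above the reactant at its lowest located minimum at ωB97M-V/def2-TZVP//B3LYP-D3(BJ)/def2-SVP in the gas phase that comes to 55.0 kcal/mol. On the height of the climb, the blind forecast of 50.0 kcal/mol for the barrier in electronic energy above the reactant at its lowest located minimum at ωB97M-V/def2-TZVP//B3LYP-D3(BJ)/def2-SVP in the gas phase was 5.0 kcal/mol too low.

The kind of energy comes next, beginning from this electronic value. Zero-point energy brings a barrier in electronic energy with zero-point energy above the reactant at its lowest located minimum at ωB97M-V/def2-TZVP//B3LYP-D3(BJ)/def2-SVP in the gas phase that comes to 52.3 kcal/mol. The next rung is a barrier in enthalpy above the reactant at its lowest located minimum at ωB97M-V/def2-TZVP//B3LYP-D3(BJ)/def2-SVP in the gas phase that comes to 52.8 kcal/mol. Then stands a barrier in free energy (harmonic, 1 atm) above the reactant at its lowest located minimum at ωB97M-V/def2-TZVP//B3LYP-D3(BJ)/def2-SVP in the gas phase that comes to 51.5 kcal/mol. The treatment of the low modes yields a barrier in free energy (low modes after Grimme, 1 atm) above the reactant at its lowest located minimum at ωB97M-V/def2-TZVP//B3LYP-D3(BJ)/def2-SVP in the gas phase that comes to 51.7 kcal/mol.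

A standard state is the reference concentration of a dissolved species, or the reference pressure of a gas, to which a free energy refers. Changing that reference gives a barrier in free energy (harmonic, 1 M) above the reactant at its lowest located minimum at ωB97M-V/def2-TZVP//B3LYP-D3(BJ)/def2-SVP in the gas phase that comes to 51.5 kcal/mol. The same change with the low modes treated gives a barrier in free energy (low modes after Grimme, 1 M) above the reactant at its lowest located minimum at ωB97M-V/def2-TZVP//B3LYP-D3(BJ)/def2-SVP in the gas phase that comes to 51.7 kcal/mol.

The starting point of the count is the last choice. All of these barriers start from the reactant at its lowest located minimum. A second starting point lies at the end of the path itself, and from there the climb appears as a barrier in electronic energy above the minimum at the reactant end of the path at ωB97M-V/def2-TZVP//B3LYP-D3(BJ)/def2-SVP in the gas phase that comes to 55.0 kcal/mol.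

Where does the step lead? The step has a reaction energy in electronic energy between the minima at the two ends of the path at ωB97M-V/def2-TZVP//B3LYP-D3(BJ)/def2-SVP in the gas phase that comes to 26.0 kcal/mol. The path also carries a reaction energy in electronic energy between the minima at the two ends of the path at B3LYP-D3(BJ)/def2-SVP in the gas phase that comes to 30.2 kcal/mol. The step closes with a reaction energy in electronic energy between the separate, relaxed molecules of the two sides at ωB97M-V/def2-TZVP//B3LYP-D3(BJ)/def2-SVP in the gas phase that comes to 27.2 kcal/mol. The blind forecast of 12.0 kcal/mol for the reaction energy in electronic energy between the separate, relaxed molecules of the two sides at ωB97M-V/def2-TZVP//B3LYP-D3(BJ)/def2-SVP in the gas phase was 15.2 kcal/mol too low.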